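In `FC(F)(F)O[c:1]1nc[cH:8][n:9][n:4]1.CC(C)[C:3]#[CH:6]>>CC(C)[c:3]1[c:1](OC(F)(F)F)nc[cH:8][cH:6]1.[N:9]#[N:4]`, two bonds have to be made, C1-C3 and C8-C6, and two have to be broken, C1-N4 and N9-C8. As drawn, from left to right, this step is a Diels-Alder reaction of a triazine or pyridazine with an alkyne in which dinitrogen leaves in the same kinetic step. From the saddle point the path followed at this level leads down to the aromatic ring and dinitrogen and passes the bicyclic adduct's geometry without stopping at a minimum.

What is the first molecule? `FC(F)(F)O[c:1]1nc[cH:8][n:9][n:4]1` is a triazine, a six-membered ring with three nitrogen atoms. N4 and N9 stand next to each other in this ring. C1 is bonded to N4 and to the third ring nitrogen, and C8 is bonded to N9 and to the one ring carbon that carries no label. C1 and C8 lie opposite each other across the ring.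

What is the second molecule? `[CH:6]#[C:3]C(C)C` is a terminal alkyne, and C3-C6 is its triple bond.

What sits at the reacting atoms? C1 carries a trifluoromethoxy group, attached through its oxygen, and C8 carries a hydrogen. C3 carries an isopropyl group, and C6 carries a hydrogen.

What is new in the products? `CC(C)[c:3]1[cH:6][cH:8]cn[c:1]1OC(F)(F)F` has a new six-membered ring with one nitrogen atom, a pyridine, and C3-C6 is now a bond of that ring. C1 is bonded to the ring nitrogen, the trifluoromethoxy group and C3, and C3 bears the isopropyl group. C6 and C8 are bonded to each other and each bears a hydrogen. N4 and N9 leave as `N#N`, dinitrogen.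

The geometries come from B3LYP-D3(BJ)/def2-SVP; the barriers, electronic energies in the gas phase, count from the separated molecules. This step's barrier is 28.2 kcal/mol at B3LYP/def2-SVP and 18.3 kcal/mol at B3LYP-D3(BJ)/def2-SVP: it moves by -9.9 kcal/mol. In its class the 296 steps computed alike have a median move of -10.0 kcal/mol; the middle eight tenths reach from -11.9 kcal/mol to -8.5 kcal/mol: this step lies inside that span. The class's median added to the barrier at B3LYP/def2-SVP estimates the barrier at B3LYP-D3(BJ)/def2-SVP for a next step computed alike, 1.9 kcal/mol being the allowance: in eight of ten cases or more a counted step stayed within the allowance. By themselves this step's two barriers differ by 9.9 kcal/mol; after the median is added the sum, 18.2 kcal/mol, stands 0.1 kcal/mol away, within the allowance. This step is not among the 296 steps counted.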